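`[H]/N=[C:1]1\[O:2]C[CH:3]=[C:5]1N`

C3-O2 has to be made and C1-O2 has to be broken in `[H]/N=[C:1]1\[O:2]C[CH:3]=[C:5]1N>>N=[C:1]=[C:5](N)[CH:3]1C[O:2]1`: what sort of step is that, and how does its barrier stand among its like?

This step is classed by the bonds that change in it: a carbon-oxygen bond forms, a carbon-oxygen bond breaks, a carbon-carbon single bond becomes a double bond and a carbon-carbon double bond becomes a single bond; the other members are steps that start from one molecule, taken from two public data sets and computed anew, that share this pattern. The class takes in which changing bonds share an atom and leaves out all else in a structure; in size the members go up to 10 non-hydrogen atoms.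

Let us take your question from the drawing, beginning with the reactant. It is a neutral molecule with one five-membered ring, and O2 is the ring's only heteroatom. O2 is bonded to C1 and to an unlabelled methylene carbon. That methylene carbon is bonded to C3, C3 is double-bonded to C5, and C5 closes the ring by its bond to C1. Now look at what each reacting atom bears. C1 bears an imine group outside the ring, with one hydrogen on its nitrogen. C3 bears one hydrogen, and C5 bears an amino group. O2 bears nothing beyond its two ring bonds. In the step, C1-O2 breaks and C3-O2 forms, C5-C3 drops to a single bond, and C1-C5 rises to a double bond. At the saddle point the reacting atoms form a ring of four atoms: O2, C1, C5 and C3. What is new in the product is a three-membered ring of O2, the methylene carbon and C3, with C3 joined to C5 outside that ring, and a ketenimine unit in which C1 has double bonds to C5 and to nitrogen.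

On geometries from B3LYP-D3(BJ)/def2-SVP throughout: electronic energies in the gas phase, with barriers from the minimum at the reactant end of the path. At B3LYP/def2-SVP this step's barrier is 93.9 kcal/mol, at B3LYP-D3(BJ)/def2-SVP 94.0 kcal/mol: a move by +0.1 kcal/mol. Among the 302 steps of its class computed alike the median move is -0.4 kcal/mol; between -1.1 kcal/mol and +0.2 kcal/mol lie eight of ten: this step lies inside that span. The class's median move is small, -0.4 kcal/mol, so it is the allowance that counts; for a next step of this class computed alike, add the class's median to its barrier at B3LYP/def2-SVP and allow 0.7 kcal/mol either way for the barrier at B3LYP-D3(BJ)/def2-SVP: the sum lay that near in eight of ten or more of the steps counted. 0.1 kcal/mol is this step's miss with nothing added, 0.5 kcal/mol its miss with the median added (93.9 kcal/mol gives 93.5 kcal/mol, against 94.0 kcal/mol at B3LYP-D3(BJ)/def2-SVP); the second is within the allowance; on this step the median added makes the miss larger, not smaller. This step is one of the 302 steps counted.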